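In `COC(=O)[CH:2]=[N+:1]=[N-:3].C[CH:6]=[S:8]>>COC(=O)[C@@H:2]1[N:1]=[N:3][C@H:6](C)[S:8]1`, C2 on the left carries one hydrogen and the methyl ester group and is double-bonded to N1, the central nitrogen with the formal positive charge; N3, at the end of the chain, has the formal negative charge. In the second molecule, C6 carries one hydrogen and a methyl group and is double-bonded to S8. Two bonds form, C2-S8 and N3-C6, so a five-membered ring of two carbons, two nitrogens and one sulfur closes. C2-N1 drops to a single bond, and so does S8-C6. The step drawn here, read from left to right, is a 1,3-dipolar cycloaddition of a diazo compound to a thiocarbonyl group.

How high is the saddle point of this step, in which kind of energy, and counted from where? Barriers are counted from the separated molecules; unless something else is named they are given in electronic energy, in the gas phase, at ωB97M-V/def2-TZVP//B3LYP-D3(BJ)/def2-SVP. On this convention the step has an 8.0 kcal/mol barrier in electronic energy above the separated molecules at ωB97M-V/def2-TZVP//B3LYP-D3(BJ)/def2-SVP in the gas phase. Next comes a 9.6 kcal/mol barrier in electronic energy with zero-point energy above the separated molecules at ωB97M-V/def2-TZVP//B3LYP-D3(BJ)/def2-SVP in the gas phase. The enthalpy of activation is the difference in enthalpy between the transition state and the starting molecules. For this step the calculation places an 8.9 kcal/mol barrier in enthalpy above the separated molecules at ωB97M-V/def2-TZVP//B3LYP-D3(BJ)/def2-SVP in the gas phase. The free-energy ladder starts with a 22.1 kcal/mol barrier in free energy (harmonic, 1 atm) above the separated molecules at ωB97M-V/def2-TZVP//B3LYP-D3(BJ)/def2-SVP in the gas phase. The treatment of the low modes is the next variable, and it gives a 22.6 kcal/mol barrier in free energy (low modes after Grimme, 1 atm) above the separated molecules at ωB97M-V/def2-TZVP//B3LYP-D3(BJ)/def2-SVP in the gas phase. A second standard state enters with a 20.2 kcal/mol barrier in free energy (harmonic, 1 M) above the separated molecules at ωB97M-V/def2-TZVP//B3LYP-D3(BJ)/def2-SVP in the gas phase. The low-mode treatment at that standard state gives a 20.7 kcal/mol barrier in free energy (low modes after Grimme, 1 M) above the separated molecules at ωB97M-V/def2-TZVP//B3LYP-D3(BJ)/def2-SVP in the gas phase.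

Every number so far starts from the separated molecules. The partners also meet in a complex, the minimum at the reactant end of the path, and that minimum is a starting point of its own. The same saddle point then carries a 12.9 kcal/mol barrier in electronic energy above the complex of the two partners at ωB97M-V/def2-TZVP//B3LYP-D3(BJ)/def2-SVP in the gas phase. The free-energy count from that zero comes to a 15.6 kcal/mol barrier in free energy (low modes after Grimme, 1 M) above the complex of the two partners at ωB97M-V/def2-TZVP//B3LYP-D3(BJ)/def2-SVP in the gas phase. How far apart do the two zeros lie? Counted from the complex of the two partners the barrier in electronic energy at B3LYP-D3(BJ)/def2-SVP in the gas phase is 7.2 kcal/mol higher than counted from the separated molecules. One caution: in a basis of this size each partner borrows the other's basis functions once the two are close, which lowers the complex and the transition state by a few kcal/mol against the separated molecules (basis-set superposition).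

The step has a reaction energy of -25.2 kcal/mol in electronic energy between the minima at the two ends of the path at ωB97M-V/def2-TZVP//B3LYP-D3(BJ)/def2-SVP in the gas phase. The path also shows a reaction energy of -18.2 kcal/mol in electronic energy between the minima at the two ends of the path at B3LYP-D3(BJ)/def2-SVP in the gas phase.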